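`FC(F)(F)/[CH:6]=[CH:3]/[CH:2]=[CH2:1].C[C:8](C)=[CH:4]C(=O)C(F)(F)F`

Two bonds have to be made, C1-C8 and C6-C4, and the reaction as drawn is `FC(F)(F)/[CH:6]=[CH:3]/[CH:2]=[CH2:1].C[C:8](C)=[CH:4]C(=O)C(F)(F)F>>C[C:8]1(C)[CH2:1][CH:2]=[CH:3][C@H:6](C(F)(F)F)[C@H:4]1C(=O)C(F)(F)F`. Nothing is drawn as broken outright. C1-C2, C3-C6 and C8-C4 each drop to a single bond, and C2-C3 rises to a double bond. I read the groups next. C4 carries the trifluoroacetyl group, C6 carries the trifluoromethyl group, and C8 carries two methyl groups. The product is a six-membered ring, closed through C8, C1, C2, C3, C6 and C4. As drawn, from left to right, this step is a Diels-Alder reaction.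

I fix the structures now. The saddle point and the minima on both sides were optimised at B3LYP-D3(BJ)/def2-SVP. This saddle point is the exo one, with the trifluoroacetyl carbonyl group s-cis to the C8-C4 double bond, and its reacting atoms form a ring of six atoms. Three questions are open. How high is the barrier at the level of these geometries? What do single points on them give? How far does each single-point barrier stand from the starting value?

I need a convention before any energy: Energies are given in electronic energy at B3LYP-D3(BJ)/def2-SVP in the gas phase and a barrier is counted from the separated molecules, unless something else is named. I begin with a barrier that comes to 15.2 kcal/mol in electronic energy above the separated molecules at B3LYP-D3(BJ)/def2-SVP in the gas phase. The optimised structures stay untouched from here on. I take the basis set step now, and the calculation yields a barrier that comes to 21.5 kcal/mol in electronic energy above the separated molecules at B3LYP-D3(BJ)/def2-TZVP//B3LYP-D3(BJ)/def2-SVP in the gas phase. Then I take the other named level, which brings a barrier that comes to 19.0 kcal/mol in electronic energy above the separated molecules at PBE0-D3(BJ)/def2-TZVP//B3LYP-D3(BJ)/def2-SVP in the gas phase.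

Now the reaction energies, in the same order. The step starts with a -40.5 kcal/mol reaction energy in electronic energy between the separate, relaxed molecules of the two sides at B3LYP-D3(BJ)/def2-SVP in the gas phase. The next single point brings a -29.0 kcal/mol reaction energy in electronic energy between the separate, relaxed molecules of the two sides at B3LYP-D3(BJ)/def2-TZVP//B3LYP-D3(BJ)/def2-SVP in the gas phase. The last one brings a -40.5 kcal/mol reaction energy in electronic energy between the separate, relaxed molecules of the two sides at PBE0-D3(BJ)/def2-TZVP//B3LYP-D3(BJ)/def2-SVP in the gas phase.

Back to the barriers, for the third question. I measure each against the geometry's own level and keep my order. From B3LYP-D3(BJ)/def2-SVP to B3LYP-D3(BJ)/def2-TZVP//B3LYP-D3(BJ)/def2-SVP the barrier, counted from the separated molecules, rises by 6.3 kcal/mol; both barriers are in electronic energy in the gas phase. I move on to the remaining level. From B3LYP-D3(BJ)/def2-SVP to PBE0-D3(BJ)/def2-TZVP//B3LYP-D3(BJ)/def2-SVP the barrier, counted from the separated molecules, rises by 3.8 kcal/mol; both barriers are in electronic energy in the gas phase.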